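Start with what the drawing commits to: `C[C:1]#[N+:10][C-:6](c1ccccc1)[CH:8]=[C:2](C)[CH3:3]>>C/[CH:1]=[N:10]/[C:6](c1ccccc1)=[CH:8]\[C:2](C)=[CH2:3]`. C1 carries a methyl group and is triply bonded to N10, which bears the formal positive charge. C6 bears the formal negative charge and a phenyl group, and it is bonded to both N10 and C8. C8 is doubly bonded to C2, and C2 bears two methyl groups, one of which is C3, the carbon holding H3.

As drawn, from left to right, this step is a [1,6] shift of hydrogen from a methyl group, cis to the dipole on the far carbon of the vinyl group, to the nitrile carbon of a C-vinyl nitrile ylide, giving a 2-azatriene.

What must change can be read off both sides. H3-C3 breaks and H3-C1 forms. C3-C2 rises to a double bond, C2-C8 drops to a single bond, C8-C6 rises to a double bond, and C1-N10 drops from a triple to a double bond. That settles the connectivity and leaves the energy open. How high is the climb, and what exactly does one mean by its height? Does the figure move with the kind of energy, with the level, with the medium?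

Any figure needs its terms stated: the level is ωB97M-V/def2-TZVP//B3LYP-D3(BJ)/def2-SVP in the gas phase, the energies are given in electronic energy and a barrier is counted from the reactant at its lowest located minimum, unless something else is named. The transfer of H3 then faces a barrier of 14.2 kcal/mol in electronic energy above the reactant at its lowest located minimum at ωB97M-V/def2-TZVP//B3LYP-D3(BJ)/def2-SVP in the gas phase.

Is bare electronic energy the right quantity to quote? With the vibrational zero point included, the step shows a barrier of 11.6 kcal/mol in electronic energy with zero-point energy above the reactant at its lowest located minimum at ωB97M-V/def2-TZVP//B3LYP-D3(BJ)/def2-SVP in the gas phase. Enthalpy brings a barrier of 11.0 kcal/mol in enthalpy above the reactant at its lowest located minimum at ωB97M-V/def2-TZVP//B3LYP-D3(BJ)/def2-SVP in the gas phase.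

The free energy of activation is the difference in Gibbs energy between the saddle point and the reactant, the quantity that enters a rate expression. For this step the calculation finds a barrier of 12.6 kcal/mol in free energy (harmonic, 1 atm) above the reactant at its lowest located minimum at ωB97M-V/def2-TZVP//B3LYP-D3(BJ)/def2-SVP in the gas phase. What does the handling of the low modes do to that figure? The answer is a barrier of 12.3 kcal/mol in free energy (low modes after Grimme, 1 atm) above the reactant at its lowest located minimum at ωB97M-V/def2-TZVP//B3LYP-D3(BJ)/def2-SVP in the gas phase. And the standard state? Its change brings a barrier of 12.6 kcal/mol in free energy (harmonic, 1 M) above the reactant at its lowest located minimum at ωB97M-V/def2-TZVP//B3LYP-D3(BJ)/def2-SVP in the gas phase, and with the low modes handled the same way, a barrier of 12.3 kcal/mol in free energy (low modes after Grimme, 1 M) above the reactant at its lowest located minimum at ωB97M-V/def2-TZVP//B3LYP-D3(BJ)/def2-SVP in the gas phase.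

Does the figure depend on the method used for the energies? Here the structures stay put and only the method varies: on the geometries optimised at B3LYP-D3(BJ)/def2-SVP, the saddle point's and those of the minima on both sides, the barrier in electronic energy above the reactant at its lowest located minimum in the gas phase comes to 11.0 kcal/mol at B3LYP-D3(BJ)/def2-SVP, 13.6 kcal/mol at M06-2X/6-31G(d), 15.1 kcal/mol at M06-2X/def2-TZVP and 14.2 kcal/mol at ωB97M-V/def2-TZVP. Now take each against the level of the geometry: from B3LYP-D3(BJ)/def2-SVP to M06-2X/6-31G(d)//B3LYP-D3(BJ)/def2-SVP the barrier, counted from the reactant at its lowest located minimum, rises by 2.6 kcal/mol; both barriers are in electronic energy in the gas phase. The other comparison runs the same way: from B3LYP-D3(BJ)/def2-SVP to M06-2X/def2-TZVP//B3LYP-D3(BJ)/def2-SVP the barrier, counted from the reactant at its lowest located minimum, rises by 4.1 kcal/mol; both barriers are in electronic energy in the gas phase.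

What of a surrounding medium? At B3LYP-D3(BJ)/def2-SVP, in electronic energy, a conductor-like polarizable continuum model of toluene in place of the gas phase moves the barrier, counted from the reactant at its lowest located minimum, by 0.6 kcal/mol: the two values count as about the same. Acetonitrile comes next: at B3LYP-D3(BJ)/def2-SVP, in electronic energy, a conductor-like polarizable continuum model of acetonitrile in place of the gas phase moves the barrier, counted from the reactant at its lowest located minimum, by 1.0 kcal/mol: the two values count as about the same. One further comparison remains: at B3LYP-D3(BJ)/def2-SVP, in electronic energy, the SMD (solvation model based on density) continuum model of acetonitrile in place of the gas phase raises the barrier, counted from the reactant at its lowest located minimum, by 1.6 kcal/mol.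

Where does the step lead, once the former H3 is on C1?

The path shows a -16.0 kcal/mol reaction energy in electronic energy between the minima at the two ends of the path at B3LYP-D3(BJ)/def2-SVP in the gas phase. The step has a -21.7 kcal/mol reaction energy in electronic energy between the minima at the two ends of the path at ωB97M-V/def2-TZVP//B3LYP-D3(BJ)/def2-SVP in the gas phase.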